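`C[NH:8]CCNO.[N:6]#[N:2]`

The reacting nitrogen N8 is a secondary amine centre. It carries a methyl group, the hydrogen H8 and a two-carbon chain that ends in a hydroxylamine group. The other reactant is a bare diatomic molecule, N6 joined to N2 by a triple bond, with no substituent at either end. To name them, partner A is `C[NH:8]CCNO`, which bears N8 and H8, and partner B is `[N:6]#[N:2]`, which bears N2 and N6. In the drawn product N8 is bonded to N6, the former H8 sits on N2, and the link between N6 and N2 is drawn double. Two bonds therefore form, N8-N6 and N2-H8, and one bond breaks, N8-H8. The reacting atoms N8, N6, N2 and H8 close a ring of four atoms at the transition state.

From the structures alone the forecaster reasoned that the triple-bonded partner is a very unwilling electrophile and a very weak base. It reasoned that the alkyl groups on N8 make it a fair nucleophile, but that no substituent could polarise the diatomic or steady a developing separation of charge. The product was expected to lie high in energy, since a strong triple bond would be traded for weaker links. A very high barrier was expected for these reasons. The forecaster argued that the nucleophilic approach should develop before N2 could accept the hydrogen. The new nitrogen-nitrogen bond should then be the more advanced of the two forming bonds, with H8 expected to remain mostly on N8.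

How does the saddle point look? The optimised structure has N2-H8 at 1.17 Å and N8-N6 at 1.99 Å and N8-H8 at 1.63 Å at the transition state. H8 is already closer to N2 than to N8, so the forecast that it would remain mostly on N8 does not hold. For the hydrogen contact, the forecast of 1.35 Å for N2-H8 is 0.18 Å longer than the calculated value. The forecast of 1.75 Å for N8-N6 is 0.24 Å shorter than the calculated value. The imaginary mode tells which atom moves at the top: of the stretching of the three forming and breaking bonds in the imaginary mode, N8-H8 makes up 71%, and of the stretching of the three forming and breaking bonds in the imaginary mode, N8-N6 makes up 1%.

How far has each bond come? Here by bond order is meant the Wiberg bond order in the IAO basis, by charge the IAO charge, at B3LYP-D3(BJ)/def2-SVP. By that measure N2-H8 has covered 66% of the way to its product bond order at the transition state, while N8-N6 has covered 48% of the way to its product bond order. On the relative progress of the two forming bonds, the blind forecast that N8-N6 would be further along than N2-H8 at the transition state does not hold: N2-H8 is further along than N8-N6 at the transition state. The handing-over of H8 is one motion: along the path N8-H8 and N2-H8 change together.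

What does the climb cost? For what comes next, energies are given in electronic energy at ωB97M-V/def2-TZVP//B3LYP-D3(BJ)/def2-SVP in the gas phase, unless something else is named, and a barrier is counted from the separated molecules. The calculation gives a 99.1 kcal/mol barrier in electronic energy above the separated molecules at ωB97M-V/def2-TZVP//B3LYP-D3(BJ)/def2-SVP in the gas phase. Regarding that height, the blind forecast of 78.0 kcal/mol for the barrier in electronic energy above the separated molecules at ωB97M-V/def2-TZVP//B3LYP-D3(BJ)/def2-SVP in the gas phase lies 21.1 kcal/mol under the calculated value. Where does the cost arise? A split of the barrier into its parts answers this: the 81.3 kcal/mol of electronic energy to distort partner A, the 6.7 kcal/mol of electronic energy to distort partner B and the electronic interaction energy of -0.2 kcal/mol between them add up to the barrier of 87.8 kcal/mol in electronic energy above the separated molecules at B3LYP-D3(BJ)/def2-SVP in the gas phase.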